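Which bonds have to be made and broken in `CC1=[C:7](C(F)(F)F)[C@H:1]2[N:5]=[N:3][C@:2]1(C)[N:6]=[N:4]2>>Cc1[c:2](C)[n:3][n:5][cH:1][c:7]1C(F)(F)F.[N:4]#[N:6]`? The step drawn here, read from left to right, is a retro-Diels-Alder loss of dinitrogen from the bicyclic adduct of an azine and an alkyne. You break two bonds, C2-N6 and N4-C1, and the drawing shows no new bond between atoms that were apart. What stands on the left? One bicyclic molecule with C1 and C2 as its bridgeheads, joined by three bridges of two atoms each. One bridge is N5 and N3, joined by a double bond; another is N6 and N4, also joined by a double bond; the third is C7 and its ring neighbour, a carbon-carbon double bond. What does each of these carbons carry? C1 bears a hydrogen, C2 a methyl group, C7 a trifluoromethyl group, and the neighbour of C7 a methyl group. What stands on the right? Two molecules. N4 and N6 make up the dinitrogen, and N6-N4, drawn double on the left, is its triple bond. The other molecule is a pyridazine, a six-membered ring running through C2, N3, N5, C1, C7 and the carbon with the methyl group. In that ring, C2-N3, C1-N5 and C1-C7, single bonds on the left, gain double-bond character, and N5-N3 is a ring bond. By reaction energy is meant the difference between the separate, relaxed molecules of the two sides; both levels are run on one set of geometries, from B3LYP-D3(BJ)/def2-SVP; all energies are electronic energies in the gas phase. The reaction energy of this step is -58.1 kcal/mol at B3LYP-D3(BJ)/def2-SVP, -62.1 kcal/mol at B3LYP-D3(BJ)/def2-TZVP; the shift is -4.0 kcal/mol. Within the class, over 54 counted steps, the shift has its median at -4.2 kcal/mol; -4.8 kcal/mol to -4.0 kcal/mol holds eight of ten; this step, one of those counted, lies at the upper end of that span. Given a further step of the class, take 4.2 kcal/mol off the value at B3LYP-D3(BJ)/def2-SVP, and the result estimates that step's reaction energy at B3LYP-D3(BJ)/def2-TZVP, with a margin of 0.6 kcal/mol, as far as that span reaches from the median; the margin is on the shift between the two levels alone, not on how accurate either level is. On this step: -58.1 kcal/mol less 4.2 kcal/mol gives -62.3 kcal/mol; at B3LYP-D3(BJ)/def2-TZVP the calculation gives -62.1 kcal/mol, a gap of 0.2 kcal/mol, inside the margin; without the median shift the two values lie 4.0 kcal/mol apart.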